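Let us start at the reactant end of the path, where you have two separate molecules and every bond is as drawn. Here is the whole reaction: `C[C:4]#[N:1].C[CH:9](N)[CH2:6][NH2:3]>>C/[C:4](=[N:1]/[H])[CH:9](C)N.[NH:3]=[CH2:6]`. Look at the left-hand molecule, `C[C:4]#[N:1]`. Its cyano group has C4 joined to N1 by a triple bond, and C4 also carries a methyl group. Now take the other molecule, `C[CH:9](N)[CH2:6][NH2:3]`. C9 carries a methyl group and an amino group and is joined to C6, a methylene carbon. C6 in turn is joined to N3, an amino nitrogen, and H3 is one of the hydrogens on N3.

Now compare the two sides of the arrow. Two bonds form: C9-C4 forms and H3-N1 forms. Two bonds break: C9-C6 breaks and N3-H3 breaks. C6-N3 rises to a double bond, and C4-N1 drops to a double bond. You can walk round the atoms involved: C9 to C4, C4 to N1, N1 to H3, H3 to N3, N3 to C6, and C6 back to C9. The calculation has these reacting atoms in a ring of six at the transition state. The products are `[CH2:6]=[NH:3]`, built around C6 and N3, and `[H]/[N:1]=[C:4](/C)[CH:9](C)N`, in which C9 is joined to C4.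

You need two conventions from here on. Unless something else is named, an energy here is an electronic energy at B3LYP-D3(BJ)/def2-SVP in the gas phase, and a barrier is counted from the complex of the two partners. The bond orders are of Wiberg's kind, in the IAO basis and the charges are IAO charges.

Take C9-C6 and N3-H3 as the bonds to watch, with C9-C4 and H3-N1 beside them. 2% into the stretch of the path in which the bonds change, the electronic energy at B3LYP-D3(BJ)/def2-SVP in the gas phase stands at 28.5 kcal/mol above the complex of the two partners; C9-C4 is 2.65 Å long (bond order 0.01), H3-N1 is 2.04 Å long (0.04), C9-C6 is 1.82 Å long (0.85), N3-H3 is 1.02 Å long (0.89).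

Do these four bonds change together or one after the other? Along the path C9-C4 lags behind C9-C6; along the path H3-N1 lags behind C9-C6, and along the path N3-H3 lags behind C9-C6. Keep your eye on H3: along the path N3-H3 and H3-N1 change together. The path has a single stage.

Where does the transition state lie? The transition state lies at 67% of the stretch of the path in which the bonds change, and judged by how far the bond changes have come, the transition state is central.

How high is the climb? The calculation gives a 77.6 kcal/mol barrier in electronic energy above the complex of the two partners at B3LYP-D3(BJ)/def2-SVP in the gas phase. Beside that stands a 90.1 kcal/mol barrier in electronic energy above the complex of the two partners at ωB97M-V/def2-TZVP//B3LYP-D3(BJ)/def2-SVP in the gas phase.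

Now read C9-C4 and H3-N1 again, on the other side of the barrier. 99% into the stretch of the path in which the bonds change, the electronic energy at B3LYP-D3(BJ)/def2-SVP in the gas phase stands at 44.4 kcal/mol above the complex of the two partners; C9-C4 is 1.73 Å long (bond order 0.88), H3-N1 is 1.04 Å long (0.83), C9-C6 is 2.86 Å long (0.01), N3-H3 is 1.82 Å long (0.08).

The point at 99% of that stretch is not the path's end: its energy stands 32.8 kcal/mol above the minimum at the product end of the path. The step has an 11.6 kcal/mol reaction energy in electronic energy between the minima at the two ends of the path at B3LYP-D3(BJ)/def2-SVP in the gas phase.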